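The forecaster could see the structures, the bonds that change, the level and the medium, and it could see no number of the calculation. The reaction as drawn is `COc1ccccc1[CH2:4][CH2:9][S@@:5](C)=[O:7]>>COc1ccccc1[CH:4]=[CH2:9].C[S:5][OH:7]`. The step drawn here, read from left to right, is a sulfoxide syn elimination. The drawing alone settles the connectivity. C4 bears H4 and the ortho-methoxyphenyl ring and is joined to C9. C9 is bonded to S5, and S5 carries a methyl group and O7. H4 has to pass from C4 to O7, so H4-O7 forms, H4-C4 and C9-S5 break, S5-O7 drops to a single bond, and C4-C9 rises to a double bond.

From these structures the forecaster reasoned that the new double bond would be conjugated with the aromatic ring. It reasoned that the benzylic position should make H4 more acidic. It argued that the conjugation should lower the barrier relative to a simple dialkyl sulfoxide. The forecaster thought the methoxy group would offset this slightly by enriching the ring. It assumed that the methyl group on sulfur would give the departing sulfenic acid no extra stabilization. The forecaster concluded that the barrier should lie somewhat below that of an unactivated alkyl sulfoxide. The forecaster pictured the transition state with H4 partly transferred, and it expected H4 to sit slightly closer to O7 than to C4. It reasoned that the proton transfer should run ahead of the other changes. It thought that cleavage of C9-S5 would still be incomplete at that point. The forecaster judged that the transition state would therefore be central.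

What follows concerns this one computed path. The lengths come next, beginning with the two bonds to the moving hydrogen. H4 starts on C4 with an H4-C4 distance of 1.10 Å at the reactant end of the path, and the computed path then shows an H4-C4 distance of 1.34 Å at the transition state. The forecast of 1.35 Å for H4-C4 came out 0.01 Å too long, which counts as a hit. Toward O7 the path closes with an H4-O7 distance of 0.98 Å at the product end of the path, and the geometry at the top has an H4-O7 distance of 1.28 Å at the transition state. The forecast of 1.25 Å for H4-O7 came out 0.03 Å too short, which counts as a hit. C9-S5 runs from a C9-S5 distance of 1.87 Å at the reactant end of the path to a C9-S5 distance of 2.34 Å at the transition state.

Bond orders give a second view of the same geometry. The charges are IAO charges and the bond orders are of Wiberg's kind, in the IAO basis, at B3LYP-D3(BJ)/def2-SVP. In these terms the calculation assigns an H4-O7 bond order of 0.42 at the transition state and an H4-C4 bond order of 0.45. The bond order of H4-C4 at the transition state, 0.45, and that of C9-S5, 0.46, are about the same. C4-C9 carries a C4-C9 bond order of 1.33 at the transition state. Charges are best compared atom by atom, each against its own starting value. The calculation sets S5 with a charge of 1.03 e at the reactant end of the path beside S5 with a charge of 0.67 e at the transition state. For the oxygen, O7 with a charge of -0.88 e at the reactant end of the path stands beside O7 with a charge of -0.69 e at the transition state. For the carbon that loses sulfur, the pair is C9 with a charge of -0.37 e at the reactant end of the path and C9 with a charge of -0.26 e at the transition state.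

How far have the bonds come? H4-O7 stands at 51% of its change in bond order, and H4-C4 stands at 51% of its change in bond order. H4-C4 and H4-O7 are about equally far along at the transition state. C9-S5 stands at 46% of its change in bond order at the transition state. On average the three forming and breaking bonds stand at 49% of their change in bond order, with a synchronicity of 0.96 at the transition state. The blind forecast that the transition state would be central holds: the transition state is central.

The vibration at the top of the path adds a further view, and the structure there has a single imaginary frequency of 1167i cm-1. Within that mode, of the stretching of the three forming and breaking bonds in the imaginary mode, H4-O7 makes up 51%, and of the stretching of the three forming and breaking bonds in the imaginary mode, H4-C4 makes up 49%. Of the stretching of the three forming and breaking bonds in the imaginary mode, C9-S5 makes up 0%. The path runs in one stage.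

The energies remain. Barriers are counted from the reactant at its lowest located minimum; unless something else is named they are given in electronic energy with zero-point energy, in the gas phase, at ωB97M-V/def2-TZVP//B3LYP-D3(BJ)/def2-SVP. Between the two sides, the calculation places a reaction energy of 17.2 kcal/mol in electronic energy with zero-point energy between the separate, relaxed molecules of the two sides at ωB97M-V/def2-TZVP//B3LYP-D3(BJ)/def2-SVP in the gas phase. For the climb itself, the computed path has a barrier in electronic energy with zero-point energy above the reactant at its lowest located minimum at ωB97M-V/def2-TZVP//B3LYP-D3(BJ)/def2-SVP in the gas phase that comes to 32.5 kcal/mol. The blind forecast of 26.0 kcal/mol for the barrier in electronic energy with zero-point energy above the reactant at its lowest located minimum at ωB97M-V/def2-TZVP//B3LYP-D3(BJ)/def2-SVP in the gas phase came out 6.5 kcal/mol too low.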